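The ring of atoms in which the bonds change is the sultine ring itself: `CC(=O)O[C:7]1=[CH:3][CH2:4][O:2][S@@:5](=O)[CH2:6]1>>CC(=O)O[C:7]([CH:3]=[CH2:4])=[CH2:6].O=[S:5]=[O:2]`. The step drawn here, read from left to right, is a retro-hetero-Diels-Alder loss of sulfur dioxide from a sultine to a diene. The sultine `CC(=O)O[C:7]1=[CH:3][CH2:4][O:2][S@@:5](=O)[CH2:6]1` is a six-membered ring running S5, C6, C7, C3, C4, O2 and back to S5. Sulfur S5 is a stereocentre as drawn: it is bonded to C6 and ring oxygen O2, and it carries a second oxygen outside the ring as a double bond. C7 bears the acetoxy group through its oxygen and is double-bonded to C3, which carries one hydrogen. C4 and C6 are both methylene carbons, C4 on the oxygen side of the ring and C6 on the sulfur side. Two bonds break: C6-S5 and C4-O2. C7-C3 drops to a single bond. C6-C7 rises to a double bond, C3-C4 rises to a double bond, and O2-S5 rises to a double bond. New in the products are the open-chain diene `[CH2:4]=[CH:3][C:7](=[CH2:6])OC(C)=O`, with methylene ends at C6 and C4, and free sulfur dioxide, `O=S=O`. Measured from the reactant at its lowest located minimum, the two barriers share one level, B3LYP-D3(BJ)/def2-SVP in the gas phase, which also gave geometries and harmonic frequencies; in this class one molecule passes through the saddle point. The zero-point energy is the vibrational energy left at absolute zero; the saddle point's share less the starting point's is added to the electronic barrier. A correction of -2.0 kcal/mol leads from this step's barrier of 21.1 kcal/mol in electronic energy to 19.1 kcal/mol with zero-point energy. Counted over 324 of the class's steps, the correction has a median of -1.7 kcal/mol; the middle four fifths reach from -1.9 kcal/mol to -1.5 kcal/mol; the step told here lies under that range. The rule to carry over: electronic barrier less 1.7 kcal/mol gives the barrier with zero-point energy, within 0.2 kcal/mol for at least four in five counted steps. The rule's answer for this step is 19.4 kcal/mol, the calculated barrier 19.1 kcal/mol; they part by 0.3 kcal/mol: outside the margin. The path computed for this step runs through the exo saddle point, though the endo one is lower in energy.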